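`C1CC([C@@H:7]2[C@H:4]3[CH:2]=[CH:11][C@H:10]([CH:8]=[CH:1]3)[CH2:5]2)C1`

A cyclobutyl group and one hydrogen sit on C7, two hydrogens on C5, and one hydrogen on each of C4 and C10, in the reaction as drawn: `C1CC([C@@H:7]2[C@H:4]3[CH:2]=[CH:11][C@H:10]([CH:8]=[CH:1]3)[CH2:5]2)C1>>[cH:11]1[cH:2][cH:4][cH:1][cH:8][cH:10]1.C1CC([CH:7]=[CH2:5])C1`. The step drawn here, read from left to right, is a retro-Diels-Alder loss of an alkene from a bicyclooctadiene to an arene. The reactant, `[CH:11]1=[CH:2][C@H:4]2[CH:1]=[CH:8][C@@H:10]1[CH2:5][C@@H:7]2C1CCC1`, is a bicyclic hydrocarbon with C4 and C10 as its bridgehead carbons. Three bridges of two carbons join them: C2 and C11, linked by a double bond; C1 and C8, linked by a double bond; and C7 and C5, linked by a single bond. C4-C7 breaks and C10-C5 breaks in the same step, and the two bonds differ as drawn: the first ends at the carbon that bears the cyclobutyl group, the second at a methylene carbon. C5-C7 rises to a double bond, which gives vinylcyclobutane, `C=CC1CCC1`. The six other carbons of the bicycle, each with one hydrogen, make up the ring of benzene, `c1ccccc1`. The structures are the gas-phase ones throughout, and a solvent model is laid on them in single-point calculations; one level serves throughout, B3LYP-D3(BJ)/def2-SVP, and the energies are electronic; every barrier is taken from the reactant at its lowest located minimum. This step's barrier is 27.7 kcal/mol in the gas phase and 27.5 kcal/mol in a conductor-like polarizable continuum model of toluene; that makes a shift of -0.2 kcal/mol. With 158 steps of this class counted, the shift of the barrier has -0.4 kcal/mol as its median and -0.6 kcal/mol to -0.1 kcal/mol as the span of eight in ten; this step belongs to those counted and lies within that span. As for a further step of this class, the estimate of the barrier in the conductor-like model of toluene is the value in the gas phase less 0.4 kcal/mol; that estimate has a margin of 0.3 kcal/mol, the farthest that the span runs from its median; what the margin covers is the shift's spread among the counted steps, not a model's error; with 0.3 kcal/mol of margin on 0.4 kcal/mol, eight cases of ten share the sign of the shift, while its size runs from -0.6 kcal/mol to -0.1 kcal/mol. With this step's own numbers the rule reads 27.7 kcal/mol less 0.4 kcal/mol, or 27.3 kcal/mol; in the conductor-like model of toluene the calculation finds 27.5 kcal/mol; the gap, 0.2 kcal/mol, lies inside the margin; with nothing taken off the gap would be the same, 0.2 kcal/mol. On the same geometries the more reliable ωB97M-V/def2-TZVP gives this step a gas-phase barrier of 34.7 kcal/mol.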